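In `N[CH2:3][CH2:1][OH:5].C[C:2](C)=[NH:8]>>[O:5]=[CH2:1].C[C:2](C)([NH2:8])[CH2:3]N`, C3-C2 and N8-H5 have to be made, and C1-C3 and O5-H5 have to be broken. A carbon-carbon bond forms, a hydrogen-nitrogen bond forms, a carbon-carbon bond breaks, a hydrogen-oxygen bond breaks, a carbon-oxygen single bond becomes a double bond and a carbon-nitrogen double bond becomes a single bond: this step and the other members of its class, steps that start from two molecules, taken from a public data set and computed anew, share this pattern of bonds. The class takes in which changing bonds share an atom and leaves out all else in a structure; in size the members go up to 10 non-hydrogen atoms.

What are the two starting molecules? `N[CH2:3][CH2:1][OH:5]` is a chain of two carbons, C1 and C3. C3 bears an amino group and two hydrogens. C1 bears two hydrogens and the hydroxyl group, which is O5 with its hydrogen H5. `C[C:2](C)=[NH:8]` is the imine of acetone: C2 bears two methyl groups and is double-bonded to N8, and N8 bears one hydrogen. Both molecules are drawn neutral, with no formal charge on any atom.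

Which bonds keep their atoms and change in order? There are two of them. C1-O5 rises to a double bond, and C2-N8 drops to a single bond.

What do the reacting atoms form at the saddle point? They form a ring of six atoms, which runs through C1, C3, C2, N8, H5 and O5 and closes back on C1.

What is new in the products? `[CH2:1]=[O:5]` is formaldehyde, and C1 and O5 are its two non-hydrogen atoms. `C[C:2](C)([NH2:8])[CH2:3]N` is a diamine. Its C2 now bears C3 as well as the two methyl groups and N8, and its N8 is an amino group with the former H5 as one of two hydrogens.

B3LYP-D3(BJ)/def2-SVP for energies, geometries and harmonic frequencies alike, ideal gases at 298.15 K and 1 atm each; in this class two molecules meet at the saddle point, and barriers count from the separated molecules. To reach a free energy of activation the electronic barrier is corrected for zero-point energy, for thermal enthalpy and, through minus the temperature times its change, for entropy. For this step the calculation gives 57.0 kcal/mol in electronic energy and 67.8 kcal/mol in free energy: its correction is +10.8 kcal/mol. By itself the entropy term is +12.5 kcal/mol: two molecules that moved freely are one unit at the saddle point, and that motion is now vibration. 129 steps of the class are counted: their median correction is +11.1 kcal/mol, and four of five run from +9.9 kcal/mol to +12.4 kcal/mol; this step's correction lies inside that range. An estimate for a further step of the class: its electronic barrier and 11.1 kcal/mol on top, give or take 1.3 kcal/mol; at least four counted steps in five bear that out. For this step the sum is 68.1 kcal/mol, the computed barrier 67.8 kcal/mol: a gap of 0.3 kcal/mol, inside the margin. With the geometries unchanged, a better level, ωB97M-V/def2-TZVP, gives this step an electronic barrier of 68.7 kcal/mol.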